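Question: in the step `COC[C@H]1[C@H](C(=O)OC)[C@H:2]2[CH:4]=[CH:7][C@@H:3]1[C:9](=O)[O:5]2>>O=[C:9]=[O:5].COC[C@H]1[C@H](C(=O)OC)[CH:2]=[CH:4][CH:7]=[CH:3]1`, which bonds between labelled atoms are made and broken, and what is each molecule on the two sides?

The step drawn here, read from left to right, is a retro-Diels-Alder loss of carbon dioxide from the bicyclic adduct of a 2-pyrone and an alkene.

Answer: C3-C9 and C2-O5 break, and no two atoms that stand apart on the left are joined on the right. The remaining changes lie in bonds that exist on both sides. C4-C2 rises to a double bond, C3-C7 rises to a double bond, O5-C9 rises to a double bond, and C7-C4 drops to a single bond. The left side is one molecule, `COC[C@H]1[C@H](C(=O)OC)[C@H:2]2[CH:4]=[CH:7][C@@H:3]1[C:9](=O)[O:5]2`, a bicyclic system with C2 and C3 as bridgeheads. Three bridges of two atoms each join them: the alkene carbons C4 and C7, the lactone atoms O5 and C9, and two saturated carbons. Each pair of bridges closes a six-membered ring, three such rings in all. C9 is the lactone's carbonyl carbon. The saturated bridge bears a methyl ester group on the carbon bonded to C2 and a methoxymethyl group on the carbon bonded to C3. C2 and C3 are stereocentres on the left, each with one hydrogen, and alkene carbons on the right. The right side is two molecules. One is carbon dioxide, `O=[C:9]=[O:5]`, which holds C9, O5 and the carbonyl oxygen. The other is the cyclohexadiene `COC[C@@H]1C=CC=C[C@H]1C(=O)OC`, whose six ring atoms are those of the carbocycle of the reactant.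

In this class one molecule becomes two; everything here is at B3LYP-D3(BJ)/def2-SVP in the gas phase, the geometries and harmonic frequencies too; for both reaction energies the reactant side's energy is taken off the product side's: a difference between the separate, relaxed molecules of the two sides; each species counts as an ideal gas at 1 atm, 298.15 K. This step has an electronic reaction energy of -2.3 kcal/mol; in free energy it stands at -17.6 kcal/mol: a correction of -15.3 kcal/mol. By itself the entropy term is -12.8 kcal/mol: each of the two products has translation and rotation of its own, where the one reactant had a single share; the rest of the correction, -2.5 kcal/mol, is zero-point energy and thermal enthalpy. Over all 8,144 computed steps in which one molecule becomes two, whatever their class, none larger than 24 non-hydrogen atoms, the corrections centre on a median of -15.1 kcal/mol, with four in five between -17.1 kcal/mol and -13.3 kcal/mol; without a class to go by, the estimate is the electronic reaction energy less 15.1 kcal/mol, give or take 2.0 kcal/mol. The margin is too narrow for some kinds of splitting, though, which take off about 18 kcal/mol. Set apart as this class, 384 counted steps show a median correction of -15.2 kcal/mol, with -15.6 kcal/mol to -14.8 kcal/mol for four in five; the step told here stands inside that range. For a further step of the class: take 15.2 kcal/mol off its electronic reaction energy to obtain the one in free energy; margin 0.4 kcal/mol (how far that range reaches from its median); what the margin covers is the correction's spread, not the error of a reaction energy. For this step the coarser estimate is -17.4 kcal/mol, the computed value -17.6 kcal/mol: 0.2 kcal/mol away, inside the coarser rule's margin of 2.0 kcal/mol. By the class's rule the estimate is -2.3 kcal/mol less 15.2 kcal/mol, or -17.5 kcal/mol: a gap of 0.1 kcal/mol to the computed -17.6 kcal/mol, inside that rule's margin of 0.4 kcal/mol; here the class's rule comes nearer.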